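`C[N+:3]([B-:2](F)(F)[CH2:7][C:6](c1cccc(F)c1)=[CH2:1])=[CH2:9]`

Two fluorine atoms sit on B2 and a methyl group sits on N3, and these two atoms are bonded to each other in the step drawn as `C[N+:3]([B-:2](F)(F)[CH2:7][C:6](c1cccc(F)c1)=[CH2:1])=[CH2:9]>>C[N:3]([B:2](F)F)[CH2:9][CH2:1][C:6](c1cccc(F)c1)=[CH2:7]`.

The step drawn here, read from left to right, is a transfer of the allyl group from boron to the imine carbon within the adduct of an allylborane with an imine, over a ring of six, giving an aminoborane.

What is the starting molecule? It is one neutral molecule with two formal charges, plus on N3 and minus on B2. N3 is doubly bonded to C9, a methylene end. B2 holds four substituents: the two fluorines, N3 and C7. C7 is a methylene group joined to C6, and C6 is doubly bonded to C1, another methylene end. C6 also bears a phenyl ring with a fluorine at its meta position.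

Which bonds change between the labelled atoms? C1-C9 forms, joining the two methylene ends. C7-B2 breaks. C1-C6 drops to a single bond, C6-C7 rises to a double bond, and N3-C9 drops to a single bond.

What shape do the reacting atoms take at the saddle point? There C1, C6, C7, B2, N3 and C9 form a ring of six atoms, and the ring is a chair.

What is new in the product? A two-carbon link, C9 and C1, now runs between N3 and C6. The formal charges are gone from B2 and N3, and B2 holds three substituents. C7 is now the methylene end of the double bond at C6.

One level throughout, B3LYP-D3(BJ)/def2-SVP, geometries and harmonic frequencies included; 298.15 K, an ideal gas at 1 atm; in this class one molecule passes through the saddle point; each barrier is taken from the reactant at its lowest located minimum.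

A free energy of activation holds more than the electronic barrier: the changes in zero-point energy and thermal enthalpy, and the entropy change times minus the temperature.

+1.5 kcal/mol: that is the correction of this step, whose barrier is 4.1 kcal/mol in electronic energy and 5.6 kcal/mol in free energy.

One molecule keeps its translation and nearly all its rotation: the entropy term alone comes to +2.0 kcal/mol.

Over 192 counted steps of the class: a median correction of +1.6 kcal/mol, +1.0 kcal/mol to +2.4 kcal/mol for four in five; this step's correction lies inside that range.

Once 1.6 kcal/mol was added, the electronic barrier came within the margin, 0.8 kcal/mol, of the barrier in free energy in at least four of five counted steps; estimate a further step likewise.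

Checked on this step itself: 5.7 kcal/mol from the rule, 5.6 kcal/mol from the calculation, a distance of 0.1 kcal/mol, inside the margin.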